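I start with the neighbours of the reacting atoms in the drawn reaction: `c1ccc([C:4]#[N+:7][N-:6][C:8](c2ccco2)=[O:9])cc1>>c1ccc(-[c:4]2[o:9][c:8](-c3ccco3)[n:6][n:7]2)cc1`. A phenyl ring sits on C4, and C4 is triply bonded to N7. N7 bears the formal plus charge. N6, next to it, bears the formal minus charge. N6 is joined to the carbonyl carbon C8. C8 carries O9 and a furan ring. So each end of the chain has a ring on its carbon.

As drawn, from left to right, this step is a ring closure of an N-acyl nitrile imine to a 1,3,4-oxadiazole.

Now I list the changes. One bond is new: C4-O9 forms. The new ring runs through C4, O9, C8, N6 and N7. I count again on the product side, and the new ring has five members. C8-O9 drops to a single bond. N6-C8 gains double-bond character. C4-N7 starts as a triple bond and ends inside the ring. The phenyl and furan rings stay as drawn on both sides.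

That gives me my questions. How close are C4 and O9 at the transition state? How far has each bond moved by then? Which of the two closing atoms changes its charge on the way in? How high is the climb, and where does the step end?

I take the distance now. The optimised structure has C4-O9 measuring 2.30 Å at the transition state. The same bond ends with C4-O9 measuring 1.37 Å at the product end of the path. This is a saddle point with a single imaginary frequency of 200i cm-1.

Next I need bond orders and charges, and I fix their meaning: the bond orders are of Wiberg's kind, in the IAO basis and the charges are IAO charges, at B3LYP-D3(BJ)/def2-SVP. The closing bond has a C4-O9 bond order of 0.21 at the transition state, and C4-O9 stands at 17% of its change in bond order. Around the chain, the calculation has a C8-O9 bond order of 1.56, an N6-C8 bond order of 1.21 and a C4-N7 bond order of 2.20.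

Where does this point lie on the path? The transition state is early, and the path runs in one stage.

I turn to the two closing atoms. For the carbon I have C4 with a charge of 0.10 e at the reactant end of the path and C4 with a charge of 0.19 e at the transition state. For the oxygen I have O9 with a charge of -0.49 e at the reactant end of the path and O9 with a charge of -0.48 e at the transition state.

Only the energies remain, and I settle their terms before I use them. Barriers are counted from the minimum at the reactant end of the path; unless something else is named they are given in free energy (low modes after Grimme, 1 atm), in the gas phase, at PBE0-D3(BJ)/def2-TZVP//B3LYP-D3(BJ)/def2-SVP. In the calculation, the climb comes out as a barrier of 7.0 kcal/mol in free energy (low modes after Grimme, 1 atm) above the minimum at the reactant end of the path at PBE0-D3(BJ)/def2-TZVP//B3LYP-D3(BJ)/def2-SVP in the gas phase. The step ends with a -33.0 kcal/mol reaction energy in free energy (low modes after Grimme, 1 atm) between the minima at the two ends of the path at PBE0-D3(BJ)/def2-TZVP//B3LYP-D3(BJ)/def2-SVP in the gas phase.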